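Let us start with the bonds, and you can follow them in `C[C:7]([CH:2]=[CH2:3])=[CH2:5].CNC(=O)[CH:6]=[CH2:9]>>CNC(=O)[C@@H:6]1[CH2:5][C:7](C)=[CH:2][CH2:3][CH2:9]1`. C3-C9 forms and C5-C6 forms. C3-C2, C7-C5 and C9-C6 each drop to a single bond, and C2-C7 rises to a double bond. The diene `[CH2:3]=[CH:2][C:7](=[CH2:5])C` carries its methyl group on C7, and the alkene `[CH2:9]=[CH:6]C(=O)NC` carries its amide group on C6. At the transition state the reacting atoms form a ring of six atoms, endo, with the diene s-cis, and the product is `CNC(=O)[C@H]1CCC=C(C)C1`.

Now you ask me for the barrier. Which barrier? In what kind of energy, and counted from where? One saddle point can carry several correct numbers, and you need a convention to begin with: unless something else is named, an energy here is an electronic energy at ωB97M-V/def2-TZVP on geometries from B3LYP-D3(BJ)/def2-SVP in the gas phase, and a barrier is counted from the separated molecules.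

On that convention the calculation finds a barrier of 18.0 kcal/mol in electronic energy above the separated molecules at ωB97M-V/def2-TZVP//B3LYP-D3(BJ)/def2-SVP in the gas phase.

What comes next beside the bare electronic energy? Zero-point energy is the vibrational energy that a molecule keeps even in its ground vibrational state. With it included you get a barrier of 19.7 kcal/mol in electronic energy with zero-point energy above the separated molecules at ωB97M-V/def2-TZVP//B3LYP-D3(BJ)/def2-SVP in the gas phase. The next kind is the enthalpy, where the same saddle point shows a barrier of 18.9 kcal/mol in enthalpy above the separated molecules at ωB97M-V/def2-TZVP//B3LYP-D3(BJ)/def2-SVP in the gas phase.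

And the free energy? Here you read a barrier of 32.8 kcal/mol in free energy (harmonic, 1 atm) above the separated molecules at ωB97M-V/def2-TZVP//B3LYP-D3(BJ)/def2-SVP in the gas phase. On the geometry level itself, going from electronic energy to free energy (harmonic, 1 atm) at B3LYP-D3(BJ)/def2-SVP in the gas phase raises the barrier, counted from the separated molecules, by 14.8 kcal/mol.

How are the low vibrational modes handled? Change their treatment and the computed value is a barrier of 33.3 kcal/mol in free energy (low modes after Grimme, 1 atm) above the separated molecules at ωB97M-V/def2-TZVP//B3LYP-D3(BJ)/def2-SVP in the gas phase. Which standard state do you want? Change that as well and the answer becomes a barrier of 31.4 kcal/mol in free energy (low modes after Grimme, 1 M) above the separated molecules at ωB97M-V/def2-TZVP//B3LYP-D3(BJ)/def2-SVP in the gas phase.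

So far every count began at two molecules that do not feel each other. Where else can you begin? The two partners form a complex, and that complex is a starting point of its own. From there the climb comes out as a barrier of 21.0 kcal/mol in electronic energy above the complex of the two partners at ωB97M-V/def2-TZVP//B3LYP-D3(BJ)/def2-SVP in the gas phase. And the free energy from that same start? You get a barrier of 23.9 kcal/mol in free energy (low modes after Grimme, 1 M) above the complex of the two partners at ωB97M-V/def2-TZVP//B3LYP-D3(BJ)/def2-SVP in the gas phase.

How far apart do the two zeros lie on the geometry level? There, counted from the complex of the two partners the barrier in electronic energy at B3LYP-D3(BJ)/def2-SVP in the gas phase is 4.2 kcal/mol higher than counted from the separated molecules. Keep basis-set superposition in mind: with a double-zeta basis, partners that sit close use each other's basis functions, so the complex and the saddle point both come out a few kcal/mol too low relative to the separated molecules.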